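What has to happen to the bonds in `Fc1cccc([C@H:5]([F:8])[CH2:7][SiH3:2])c1>>Fc1cccc([CH:5]=[CH2:7])c1.[F:8][SiH3:2]`, and what stands on each side of the arrow?

One bond has to be made, Si2-F8, and two have to be broken, Si2-C7 and C5-F8. The step drawn here, read from left to right, is a four-centre beta-elimination of a 2-substituted ethylsilane.

Let us take the left side slowly. The reactant `Fc1cccc([C@H:5]([F:8])[CH2:7][SiH3:2])c1` is a fluorinated benzene ring with a two-carbon side chain meta to the ring fluorine. C5 is the carbon of that chain attached to the ring; it carries F8 and one hydrogen, and it is a stereocentre as drawn. C7 is a methylene carbon joined to C5 on one side and to Si2 on the other. Si2 carries three hydrogens.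

Now the right side, which holds two separate molecules. One, `[CH2:7]=[CH:5]c1cccc(F)c1`, is a styrene with the fluorine meta to the vinyl group, and C5 and C7 are the two carbons of that vinyl group. C7-C5 rises to a double bond, and C5 is a stereocentre no more. The other, `[F:8][SiH3:2]`, is fluorosilane: Si2 bearing F8 and three hydrogens. F8 passes from C5 to Si2, and Si2 leaves C7, now the methylene end of the styrene.

The comparison is of electronic energies in the gas phase; one set of geometries, optimised at B3LYP-D3(BJ)/def2-SVP, serves both levels; by reaction energy is meant the difference between the separate, relaxed molecules of the two sides. The reaction energy of this step is -9.7 kcal/mol at B3LYP-D3(BJ)/def2-SVP, -18.2 kcal/mol at B3LYP-D3(BJ)/def2-TZVP; the shift is -8.5 kcal/mol. In this class, with 158 steps counted, the shift has its median at -4.9 kcal/mol; -9.4 kcal/mol to -3.4 kcal/mol holds eight of ten; this step, one of those counted, lies inside that span. Given a further step of the class, the reaction energy at B3LYP-D3(BJ)/def2-TZVP is estimated as the one at B3LYP-D3(BJ)/def2-SVP less 4.9 kcal/mol, give or take 4.5 kcal/mol, that span's farthest reach from its median; what the margin covers is the shift's spread among the counted steps, not the error of either level. Worked on this step, -9.7 kcal/mol less 4.9 kcal/mol makes -14.6 kcal/mol, against -18.2 kcal/mol at B3LYP-D3(BJ)/def2-TZVP; 3.6 kcal/mol apart, inside the margin.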